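`FC(F)(F)c1ccc(-[n:7]2[n:5][cH:1][n:2][n:3]2)cc1`

Here is the single change, and you can read it straight off the drawings: the group on N7 is 4-(trifluoromethyl)phenyl in `FC(F)(F)c1ccc(-n2ncnn2)cc1` and tert-butyl in `CC(C)(C)n1ncnn1`. Both molecules carry the same five-membered ring of four nitrogens and one carbon. Follow the atoms through the reaction of the 4-(trifluoromethyl)phenyl member: `FC(F)(F)c1ccc(-[n:7]2[n:5][cH:1][n:2][n:3]2)cc1>>FC(F)(F)c1ccc([N-:7][N+:5]#[CH:1])cc1.[N:2]#[N:3]`. What has to happen? C1-N2 breaks and N7-N3 breaks, N2 and N3 leave as a molecule of nitrogen, and a chain of N7, N5 and C1 remains. The tert-butyl member is drawn with the same changes. And where does the varied group sit? Right on N7, an atom that loses a bond.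

Two questions are now open for you. How high is the barrier in each member? And what does each transition state look like, bond by bond?

One convention comes in here: unless something else is named, barriers are counted from the reactant at its lowest located minimum and given in electronic energy, in the gas phase, at ωB97M-V/def2-TZVP//B3LYP-D3(BJ)/def2-SVP. Put the two members side by side, and going from the 4-(trifluoromethyl)phenyl member to the tert-butyl member raises the barrier in electronic energy above the reactant at its lowest located minimum at ωB97M-V/def2-TZVP//B3LYP-D3(BJ)/def2-SVP in the gas phase by 5.4 kcal/mol, from 46.8 kcal/mol to 52.2 kcal/mol.

Now go to the transition states, one bond at a time. Which bond do you ask about next? The one on the atom that carries the group, N7-N3. How long is it in each member? N7-N3 at the transition state of the 4-(trifluoromethyl)phenyl member, 2.29 Å, is longer than that bond at the transition state of the tert-butyl member, 2.22 Å.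

Then comes C1-N2, the ring bond opposite N7, and with it the question of how far the two breaking bonds have come, and how evenly. A word on terms: the bond orders are of Wiberg's kind, in the IAO basis, at B3LYP-D3(BJ)/def2-SVP. The two members are about the same in the C1-N2 distance, the mean share of their change in bond order that the two breaking bonds have made and the synchronicity, all at the transition state.

Where on the path do the saddle points stand? The transition state is late in both members. Where does the step end, once nitrogen has left? The reaction energy in electronic energy between the separate, relaxed molecules of the two sides at ωB97M-V/def2-TZVP//B3LYP-D3(BJ)/def2-SVP in the gas phase for the tert-butyl member, 26.4 kcal/mol, is higher than that for the 4-(trifluoromethyl)phenyl member, 20.8 kcal/mol. There is a second pair of barrier values for you to set beside the first: the barrier in electronic energy above the reactant at its lowest located minimum at B3LYP-D3(BJ)/def2-SVP in the gas phase for the tert-butyl member, 45.5 kcal/mol, is higher than that for the 4-(trifluoromethyl)phenyl member, 39.3 kcal/mol.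

Does the distance at the transition state go along with the barrier here?

In this pair the lower barrier in electronic energy above the reactant at its lowest located minimum at ωB97M-V/def2-TZVP//B3LYP-D3(BJ)/def2-SVP in the gas phase goes with the longer N7-N3 distance at the transition state.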